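`CO[C:7]1=[CH:6][CH:3]=[CH:9][C@@H:4]1[SiH3:5]>>CO[C:7]1([SiH3:5])[CH:6]=[CH:3][CH:9]=[CH:4]1`

`COc1ccc([C:7]2=[CH:6][CH:3]=[CH:9][C@@H:4]2[SiH3:5])cc1>>COc1ccc([C:7]2([SiH3:5])[CH:6]=[CH:3][CH:9]=[CH:4]2)cc1`

The pair shown is made of two reactions of a single class: from left to right as drawn, a [1,5]-sigmatropic shift of a silyl group around a cyclopentadiene ring each time.

Both reactions begin and end with a five-membered carbon ring that carries one silyl group. On the left-hand side of the methoxy member and of the 4-methoxyphenyl member alike, the ring atoms run C7, C6, C3, C9, C4; C7-C6 and C3-C9 are drawn double, and C4 is the saturated ring carbon, bearing hydrogen and Si5. The right-hand side of each has the new bond Si5-C7, and Si5-C4 is lost. Within the ring, C4-C9 rises to a double bond and C6-C3 rises to a double bond, while C7-C6 drops to a single bond and C3-C9 drops to a single bond. The one group that is changed is the substituent on C7: a methoxy group, bound through its oxygen, in the methoxy member, and a 4-methoxyphenyl group, bound through a carbon of its benzene ring, in the 4-methoxyphenyl member. On the left-hand side this group stands on C7, which is a direct neighbour of C4, the carbon holding Si5. On the right-hand side it stands on C7 as well, the carbon that now holds Si5, so on both sides it sits on an atom whose bonds change.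

Reactants and products keep the structures optimised at B3LYP-D3(BJ)/def2-SVP, at whichever level their energy is computed; the reaction energies compared are electronic ones, for the gas phase; one definition serves both members: right-hand side less left-hand side, taken between the reactant and the product, each at its lowest located minimum; lower means more negative or less positive, and a lower member is named only where the two differ by more than 1.0 kcal/mol. At B3LYP-D3(BJ)/def2-SVP the reaction energy of the methoxy member is 14.8 kcal/mol and that of the 4-methoxyphenyl member 7.8 kcal/mol: a difference of 7.0 kcal/mol, and the 4-methoxyphenyl member lies lower. For the reaction energy at ωB97M-V/def2-TZVP the calculation returns 14.1 kcal/mol for the methoxy member and 5.6 kcal/mol for the 4-methoxyphenyl member; the 4-methoxyphenyl member's reaction energy is the lower of the two, by 8.5 kcal/mol. Subtracting the methoxy member's reaction energy from the 4-methoxyphenyl member's gives the energy of a formal exchange: the 4-methoxyphenyl member's reaction forwards, the methoxy member's backwards. On going from B3LYP-D3(BJ)/def2-SVP to ωB97M-V/def2-TZVP the reaction energy of the methoxy member shifts by -0.7 kcal/mol, the one of the 4-methoxyphenyl member by -2.2 kcal/mol: the difference goes from -7.0 kcal/mol to -8.5 kcal/mol, a change of 1.5 kcal/mol. For this class the count runs over 132 pairs, which draw on 107 reactions: this change of level shifts a reaction energy by 0.9 kcal/mol and the difference within a pair by 0.9 kcal/mol, median sizes; in eight pairs out of ten the difference changes by at most 1.6 kcal/mol; a lower member is named at B3LYP-D3(BJ)/def2-SVP in 112 pairs; at ωB97M-V/def2-TZVP that member stays lower in 106, gives way in none, and the call is too close in 6; that count includes this pair. If a further pair from the class is to be judged, the difference at ωB97M-V/def2-TZVP can be put equal to the one at B3LYP-D3(BJ)/def2-SVP, a rule that is off by 1.6 kcal/mol or less eight times out of ten; in 106 of the 112 ranked pairs the lower member stays the same; single reaction energies are shifted no more than differences in this class: 0.9 kcal/mol against 0.9 kcal/mol in the median; what is measured is the change of level, not the error of either level. The rule, applied to this pair, misses by 1.5 kcal/mol, within the 1.6 kcal/mol allowed; the 4-methoxyphenyl member stays the lower member, at B3LYP-D3(BJ)/def2-SVP and at ωB97M-V/def2-TZVP.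

How often such an estimate holds was counted on some computed cases of the class; for further cases it may hold less often.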